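I start at the reactant end of the path, where every bond stands as drawn on the left. The step reads `Fc1cc2[c:1]([C:3](=[O:9])[O-:7])[n:5][o:2][c:4]2cc1C1CCC1>>[O:9]=[C:3]=[O:7].Fc1cc([C:1]#[N:5])[c:4]([O-:2])cc1C1CCC1`. I take the left side atom by atom. It is a single anion. A five-membered ring is fused to a six-membered ring. C1 carries the carboxylate group. In that group C3 is double-bonded to O9 and single-bonded to O7, and O7 holds the negative charge. C1 is also bonded to N5. N5 is bonded to O2, and O2 is bonded to C4. C4 is one of the two carbons shared by the rings. The six-membered ring also bears a fluorine atom and a cyclobutyl group. Neither of those two carries a label, and the drawing changes no bond in them.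

Now the right side. There are two species. One is carbon dioxide, `[O:9]=[C:3]=[O:7]`, with C3 double-bonded to both O7 and O9. The other is the anion `[N:5]#[C:1]c1cc(F)c(C2CCC2)c[c:4]1[O-:2]`. There C1 and N5 form a cyano group on the six-membered ring, and O2 sits on C4 with the negative charge. So the drawn charge has moved from O7 to O2. Two bonds break: C3-C1 and N5-O2. No bond forms in the drawing. The five-membered ring is gone on the right. I commit to that list.

The step drawn here, read from left to right, is a Kemp decarboxylation, in which a 1,2-benzisoxazole-3-carboxylate loses carbon dioxide as the N-O bond breaks, drawn as one step.

Now I need my yardsticks. Energies are given in electronic energy at B3LYP-D3(BJ)/ma-def2-SVP (with p functions on hydrogen) in a conductor-like polarizable continuum model of acetonitrile and a barrier is counted from the minimum at the reactant end of the path, unless something else is named; the geometries were optimised in that medium too. Bond orders are Wiberg bond orders in the IAO basis and charges are IAO charges.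

With that fixed, I go to the path and look at C3-C1 and N5-O2. Once 3% of the stretch of the path in which the bonds change lies behind, the electronic energy at B3LYP-D3(BJ)/ma-def2-SVP (with p functions on hydrogen) in a conductor-like polarizable continuum model of acetonitrile has come to 5.0 kcal/mol above the minimum at the reactant end of the path; C3-C1 measures 1.56 Å (bond order 0.87), N5-O2 measures 1.48 Å (0.97).

Where does the transition state lie? The transition state lies at 56% of the stretch of the path in which the bonds change. How far have the bond changes come there on average? Judged by how far the bond changes have come at the transition state, 57% on average (under 40% early, over 60% late), the transition state is central; the per cent of the stretch says where it lies on the way, which is another measure. I take the height of that saddle next. The climb comes out as a barrier of 22.0 kcal/mol above the minimum at the reactant end of the path, in electronic energy at B3LYP-D3(BJ)/ma-def2-SVP (with p functions on hydrogen) in a conductor-like polarizable continuum model of acetonitrile. Beside it stands a barrier of 30.3 kcal/mol above the minimum at the reactant end of the path, in electronic energy at ωB97M-V/def2-TZVP//B3LYP-D3(BJ)/ma-def2-SVP (with p functions on hydrogen) in a conductor-like polarizable continuum model of acetonitrile.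

Do C3-C1 and N5-O2 change together, or one after the other? Along the path N5-O2 changes before C3-C1. Where on the stretch does each bond pass its midpoint? N5-O2 is half changed at 44% of the stretch of the path in which the bonds change, and C3-C1 is half changed at 59% of that stretch.

Then I read C3-C1 and N5-O2 once more. Once 76% of the stretch of the path in which the bonds change lies behind, the electronic energy at B3LYP-D3(BJ)/ma-def2-SVP (with p functions on hydrogen) in a conductor-like polarizable continuum model of acetonitrile has come to 17.5 kcal/mol above the minimum at the reactant end of the path; C3-C1 measures 2.03 Å (bond order 0.23), N5-O2 measures 2.31 Å (0.15).

From the point at 76% of that stretch the energy has 38.9 kcal/mol yet to fall to the minimum at the product end of the path. The step comes with a -21.4 kcal/mol reaction energy between the minima at the two ends of the path, in electronic energy at B3LYP-D3(BJ)/ma-def2-SVP (with p functions on hydrogen) in a conductor-like polarizable continuum model of acetonitrile.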